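The ring of reacting atoms at the transition state of `Clc1cccc([C:7]#[N+:4][O-:9])c1.O=C[C:6](Cl)=[CH2:5]>>O=C[C@:6]1(Cl)[C:7](c2cccc(Cl)c2)=[N:4][O:9][CH2:5]1` has five members: C7, N4 and O9 from one reactant, C5 and C6 from the other. One reactant, `[O-:9][N+:4]#[C:7]c1cccc(Cl)c1`, is a nitrile oxide. C7 carries a chlorophenyl ring, with the chlorine atom meta to C7, and is triple-bonded to N4. N4 bears a formal positive charge; O9, singly bonded to N4, bears a formal negative charge. The chain C7, N4, O9 thus has C7 and O9 as its two ends. The other reactant, `[CH2:5]=[C:6](Cl)C=O`, holds one carbon-carbon double bond, C6-C5. C5 is a methylene end with two hydrogens, and C6 bears a chlorine atom and the formyl group. The two ends of the chain meet the two ends of that double bond, and the pairing can be read off the product, `O=C[C@@:6]1(Cl)[CH2:5][O:9][N:4]=[C:7]1c1cccc(Cl)c1`: C7 goes to C6 and O9 goes to C5. So C7-C6 forms and O9-C5 forms, two new bonds in the same step. At the carbon end of the chain, C7-N4 drops to a double bond; between the two alkene carbons, C6-C5 drops to a single bond. O9-N4 is drawn single on both sides of the arrow, and the formal charges on N4 and O9 are gone in the product. The product holds a ring of five atoms as drawn, running C5, O9, N4, C7, C6. In that ring C6 stands next to C7, so the chlorophenyl ring on C7 and the chlorine atom and formyl group on C6 stand on neighbouring ring atoms. C5 keeps its two hydrogens and now links O9 to C6. The formyl group, the aromatic ring and both chlorine atoms take no part in the bond changes as drawn.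

Each number in a solvent rests on single points at the gas-phase geometries, in electronic energy at B3LYP-D3(BJ)/def2-SVP, and is set against the gas phase; the barrier is counted from the complex of the two partners; up to 0.5 kcal/mol counts as about the same. In the calculation this step has a barrier of 15.8 kcal/mol in the gas phase. With the conductor-like model, acetonitrile raises the barrier by 0.3 kcal/mol; toluene raises it by 0.1 kcal/mol: both count as about the same as in the gas phase. With SMD, acetonitrile raises the barrier by 0.3 kcal/mol; toluene raises it by 0.5 kcal/mol: both count as about the same as in the gas phase. For each solvent the two continuum models, the conductor-like one and SMD, give barriers within 0.5 kcal/mol of each other. By charge is meant the IAO charge. The labelled atoms are C7, N4 and O9 of the chain and C5 and C6 of the double bond, where C7-C6 and O9-C5 form, C7-N4 drops to a double bond and C6-C5 drops to a single bond. The labelled atoms bear 0.15 e less charge, whatever its sign, at the transition state than at the reactant end of the path. In every 100 steps computed alike whose labelled atoms bear over 0.10 e less charge, signs aside, at the transition state, acetonitrile in the conductor-like model lowers the barrier in 31, raises it in 33 and leaves it about the same in 36: this step belongs to the 36 with about the same barrier; in SMD acetonitrile leaves this step's barrier about the same.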